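`Cl[C:2]#[N+:3][O-:6].c1ccc([C:7](c2ncco2)=[O:4])cc1`

A: When you quote the barrier for this step, which number do you actually mean?

B: Let's begin with the bonds: C2-O4 and O6-C7 have to form in `Cl[C:2]#[N+:3][O-:6].c1ccc([C:7](c2ncco2)=[O:4])cc1>>Cl[C:2]1=[N:3][O:6][C@:7](c2ccccc2)(c2ncco2)[O:4]1`. The step drawn here, read from left to right, is a 1,3-dipolar cycloaddition of a nitrile oxide to a carbonyl group. O4-C7 drops to a single bond, and C2-N3 is drawn triple on the left and double on the right. No drawn bond breaks outright. The atoms C2, N3, O6, C7 and O4 end up in one five-membered ring, with the chlorine on C2 and the phenyl and oxazole rings on C7.

This step passes through a saddle point. How high does it stand, and measured from what? And what becomes of that height when the kind of energy changes?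

Let's fix the ground first. Unless something else is named, barriers are counted from the separated molecules and given in electronic energy, in the gas phase, at ωB97M-V/def2-TZVP//B3LYP-D3(BJ)/def2-SVP. On that footing, the step has a barrier that comes to 10.3 kcal/mol in electronic energy above the separated molecules at ωB97M-V/def2-TZVP//B3LYP-D3(BJ)/def2-SVP in the gas phase. Each number that comes next belongs to that same saddle point.

Zero-point energy is the next kind to bring in, and the calculation finds a barrier that comes to 10.6 kcal/mol in electronic energy with zero-point energy above the separated molecules at ωB97M-V/def2-TZVP//B3LYP-D3(BJ)/def2-SVP in the gas phase. At B3LYP-D3(BJ)/def2-SVP in the gas phase, electronic energy with zero-point energy in place of electronic energy moves the barrier, counted from the separated molecules, by 0.3 kcal/mol: the two values count as about the same.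

Enthalpy comes next, with a barrier that comes to 9.8 kcal/mol in enthalpy above the separated molecules at ωB97M-V/def2-TZVP//B3LYP-D3(BJ)/def2-SVP in the gas phase. At B3LYP-D3(BJ)/def2-SVP in the gas phase, enthalpy in place of electronic energy moves the barrier, counted from the separated molecules, by 0.5 kcal/mol: the two values count as about the same.

Now take harmonic free energy, where the step has a barrier that comes to 23.7 kcal/mol in free energy (harmonic, 1 atm) above the separated molecules at ωB97M-V/def2-TZVP//B3LYP-D3(BJ)/def2-SVP in the gas phase. At B3LYP-D3(BJ)/def2-SVP in the gas phase, free energy (harmonic, 1 atm) in place of electronic energy raises the barrier, counted from the separated molecules, by 13.4 kcal/mol.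

What about the soft vibrations? The treatment of low modes after Grimme gives each vibration an entropy between that of a harmonic oscillator and that of a free rotor, closer to the rotor the softer the vibration, while zero-point energy and enthalpy stay harmonic. Treated this way, the step shows a barrier that comes to 23.4 kcal/mol in free energy (low modes after Grimme, 1 atm) above the separated molecules at ωB97M-V/def2-TZVP//B3LYP-D3(BJ)/def2-SVP in the gas phase.

The standard state is the remaining choice. The harmonic treatment then gives a barrier that comes to 21.8 kcal/mol in free energy (harmonic, 1 M) above the separated molecules at ωB97M-V/def2-TZVP//B3LYP-D3(BJ)/def2-SVP in the gas phase. The treatment after Grimme gives a barrier that comes to 21.5 kcal/mol in free energy (low modes after Grimme, 1 M) above the separated molecules at ωB97M-V/def2-TZVP//B3LYP-D3(BJ)/def2-SVP in the gas phase.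

So where does the step lead?

The step ends with a -23.7 kcal/mol reaction energy in electronic energy between the minima at the two ends of the path at B3LYP-D3(BJ)/def2-SVP in the gas phase. The same step shows a -36.8 kcal/mol reaction energy in electronic energy between the minima at the two ends of the path at ωB97M-V/def2-TZVP//B3LYP-D3(BJ)/def2-SVP in the gas phase.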